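Question: how high is the barrier of the ring closure `CC(=O)[CH:4]=[N+:5]=[N-:7].CC(=O)[C:8](C)=[CH2:1]>>CC(=O)[C@@H:4]1[N:5]=[N:7][CH2:1][C@@:8]1(C)C(C)=O`, and what does that figure depend on?

Read the structures as drawn. In `CC(=O)[CH:4]=[N+:5]=[N-:7]` the carbon C4 bears an acetyl group and a hydrogen, and it is joined through N5 to the terminal N7. In `CC(=O)[C:8](C)=[CH2:1]` the carbon C8 bears a methyl and an acetyl group, while C1 is a plain methylene end. The bonds C4-C8 and N7-C1 form, so a ring closes, and in the product `CC(=O)[C@@H:4]1[N:5]=[N:7][CH2:1][C@@:8]1(C)C(C)=O` the carbon C8 has four carbon neighbours.

The forecaster reasoned that the acetyl group on C4 would pull electron density out of the diazo partner. It reasoned that the enone would be just as poor in electrons, so that the pairing should bring no speeding-up. The forecaster expected an extra cost for joining two substituted carbons. It thought that both acetyl groups would give up their conjugation and should get little back at the saddle point. For the reaction energy the forecaster argued that trading two pi bonds for two sigma bonds should release much energy, and it expected the same lost conjugation to temper that release.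

Now the energies, with their convention: barriers are counted from the separated molecules; unless something else is named they are given in electronic energy, in the gas phase, at ωB97M-V/def2-TZVP//B3LYP-D3(BJ)/def2-SVP. For the climb the calculation gives a 17.7 kcal/mol barrier in electronic energy above the separated molecules at ωB97M-V/def2-TZVP//B3LYP-D3(BJ)/def2-SVP in the gas phase. On this height, the blind forecast of 22.0 kcal/mol for the barrier in electronic energy above the separated molecules at ωB97M-V/def2-TZVP//B3LYP-D3(BJ)/def2-SVP in the gas phase came out 4.3 kcal/mol too high. Across the step the two sides are separated by a -29.4 kcal/mol reaction energy in electronic energy between the separate, relaxed molecules of the two sides at ωB97M-V/def2-TZVP//B3LYP-D3(BJ)/def2-SVP in the gas phase. The blind forecast of -31.0 kcal/mol for the reaction energy in electronic energy between the separate, relaxed molecules of the two sides at ωB97M-V/def2-TZVP//B3LYP-D3(BJ)/def2-SVP in the gas phase came out 1.6 kcal/mol too low, which counts as a hit.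

The starting point of the count comes next. The two partners form a complex, and from there the same saddle point stands as a 23.8 kcal/mol barrier in electronic energy above the complex of the two partners at ωB97M-V/def2-TZVP//B3LYP-D3(BJ)/def2-SVP in the gas phase. At the geometry's own level, counted from the complex of the two partners the barrier in electronic energy at B3LYP-D3(BJ)/def2-SVP in the gas phase is 8.5 kcal/mol higher than counted from the separated molecules. One caution: in a basis of this size each partner borrows the other's basis functions once the two are close, which lowers the complex and the transition state by a few kcal/mol against the separated molecules (basis-set superposition).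

The level of theory is the remaining variable: on the geometries optimised at B3LYP-D3(BJ)/def2-SVP, the saddle point's and those of the minima on both sides, the barrier in electronic energy above the separated molecules in the gas phase comes to 12.7 kcal/mol at B3LYP-D3(BJ)/def2-SVP, 11.5 kcal/mol at B3LYP-D3(BJ)/6-31G(d), 19.6 kcal/mol at M06-2X/def2-TZVP, 11.7 kcal/mol at PBE0-D3(BJ)/def2-SVP and 17.7 kcal/mol at ωB97M-V/def2-TZVP. Against the level of the geometry, in electronic energy in the gas phase, the change from B3LYP-D3(BJ)/def2-SVP to M06-2X/def2-TZVP//B3LYP-D3(BJ)/def2-SVP raises the barrier, counted from the separated molecules, by 7.0 kcal/mol. For the other double-zeta basis, in electronic energy in the gas phase, the change from B3LYP-D3(BJ)/def2-SVP to B3LYP-D3(BJ)/6-31G(d)//B3LYP-D3(BJ)/def2-SVP lowers the barrier, counted from the separated molecules, by 1.2 kcal/mol. With the other hybrid functional, in electronic energy in the gas phase, the change from B3LYP-D3(BJ)/def2-SVP to PBE0-D3(BJ)/def2-SVP//B3LYP-D3(BJ)/def2-SVP moves the barrier, counted from the separated molecules, by 1.0 kcal/mol, which counts as about the same.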